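A: The forecaster had the structures, the bonds that change, the level and the medium. It had no number from the calculation. The step as drawn: `Fc1c(F)c(F)c([C@@H:2]([F:6])[CH2:1][SiH3:8])c(F)c1F>>Fc1c(F)c(F)c([CH:2]=[CH2:1])c(F)c1F.[F:6][SiH3:8]`.

B: Read the drawing for me. What is bonded to what on the left?

A: C2 carries F6, one hydrogen and a benzene ring with five fluorines on it. C1 is the neighbouring carbon, a methylene, and it carries Si8 with its three hydrogens. Nothing in the drawing has a formal charge. On the right stand an alkene, with that same ring on C2, and a small molecule in which F6 sits on Si8. The ring and its five fluorines pass through unchanged.

B: Which bonds change, then?

A: Si8-F6 forms. C2-F6 breaks and Si8-C1 breaks. C1-C2 rises to a double bond.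

A: As drawn, from left to right, this step is a four-centre beta-elimination of a 2-substituted ethylsilane.

B: What did the forecaster build from that?

A: The forecaster pictured silicon taking up the fluorine as it left C2. It reasoned that C2 should carry partial positive character on the way. It argued that the fluorinated ring should work against that charge and should raise the barrier. It expected the tight cyclic arrangement of C1, C2, F6 and Si8 to cost energy as well.

B: And the shape of the saddle point?

A: The forecaster expected C2-F6 to stretch strongly so that silicon could reach the fluorine. It expected Si8-C1 to lengthen less, since silicon should keep partial bonding while it accepts fluorine. It expected a central transition state, since the step should run downhill yet should demand that stretching.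

B: Now the calculation. Start with the bond that loses its fluorine.

A: The optimised structures have C2-F6 at 1.40 Å at the reactant end of the path and C2-F6 at 1.92 Å at the transition state. The forecast of 1.85 Å for C2-F6 is 0.07 Å shorter than the calculated value and counts as a hit.

B: Next the bond from silicon to carbon.

A: The computed geometry has Si8-C1 at 1.90 Å at the reactant end of the path and Si8-C1 at 2.09 Å at the transition state. The forecast of 2.15 Å for Si8-C1 is 0.06 Å longer than the calculated value and counts as a hit.

B: And the contact that silicon makes to fluorine?

A: That pair of atoms comes out with Si8-F6 at 1.89 Å and Si8-F6 at 1.63 Å at the product end of the path.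

B: How high is the climb to that saddle point?

A: What follows is free energy (low modes after Grimme, 1 M) at ωB97M-V/def2-TZVP on geometries from B3LYP-D3(BJ)/def2-SVP in the gas phase wherever nothing else is named, with each barrier counted from the minimum at the reactant end of the path. Keeping the structures of the saddle point and of the minima on both sides as B3LYP-D3(BJ)/def2-SVP gave them, the barrier in free energy (low modes after Grimme, 1 M) above the minimum at the reactant end of the path in the gas phase is 31.1 kcal/mol at B3LYP-D3(BJ)/def2-SVP, 30.5 kcal/mol at B3LYP/6-31G(d), 29.5 kcal/mol at B3LYP-D3(BJ)/6-31G(d), 27.5 kcal/mol at B3LYP-D3(BJ)/def2-TZVP and 30.4 kcal/mol at ωB97M-V/def2-TZVP. The blind forecast of 30.0 kcal/mol for the barrier in free energy (low modes after Grimme, 1 M) above the minimum at the reactant end of the path at ωB97M-V/def2-TZVP//B3LYP-D3(BJ)/def2-SVP in the gas phase lies 0.4 kcal/mol under the calculated value and counts as a hit.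

B: What does a continuum medium do to the climb?

A: Going from the gas phase to the SMD (solvation model based on density) continuum model of acetonitrile at B3LYP-D3(BJ)/def2-SVP, in electronic energy, lowers the barrier, counted from the reactant at its lowest located minimum, by 3.2 kcal/mol. Going from the gas phase to the SMD (solvation model based on density) continuum model of toluene at B3LYP-D3(BJ)/def2-SVP, in electronic energy, lowers the barrier, counted from the reactant at its lowest located minimum, by 1.5 kcal/mol.

B: How far has each bond come at the saddle point?

A: Charges are IAO charges and bond orders are Wiberg bond orders in the IAO basis, at B3LYP-D3(BJ)/def2-SVP. The bonds that break show C2-F6 with a bond order of 0.30 at the transition state and Si8-C1 with a bond order of 0.56. The new bond shows Si8-F6 with a bond order of 0.34, and the carbon-carbon link shows C1-C2 with a bond order of 1.30.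

B: And the charges at the two ends of the new bond?

A: Fluorine shows a charge of -0.32 e on F6 at the reactant end of the path and a charge of -0.51 e on F6 at the transition state. Silicon shows a charge of 0.63 e on Si8 at the reactant end of the path and a charge of 0.78 e on Si8 at the transition state.

B: Put the bond orders on a common scale for me.

A: C2-F6 stands at 65% of its change in bond order, and Si8-C1 stands at 38% of its change in bond order. Si8-F6 stands at 48% of its change in bond order. C2-F6 is further along than Si8-C1 at the transition state.

B: Does the path pause anywhere on the way?

A: The path runs in one stage.

B: And the position of the saddle point as a whole?

A: The three forming and breaking bonds have made 50% of their change in bond order on average at the transition state. The blind forecast that the transition state would be central holds: the transition state is central.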